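The groups on and next to the reacting atoms can be read off the drawn reaction, `CCC[C:8]([C-:5](C(F)(F)F)[N+:9](C)=[CH2:1])=[O:6]>>CCC[C:8]1=[C:5](C(F)(F)F)[N:9](C)[CH2:1][O:6]1`.

As drawn, from left to right, this step is a ring closure of an acyl azomethine ylide to a 4-oxazoline.

What does the reactant carry at its labelled atoms? C1 is a methylene end, with two hydrogens and a double bond to N9. N9 bears a formal positive charge and a methyl group. C5, the neighbour of N9, bears a formal negative charge and the trifluoromethyl group. C8 is joined to C5, carries a propyl chain and is the carbonyl carbon, with O6 as its oxygen.

Which bonds change between the two drawings? C1-O6 forms, and it is the one new bond. N9-C1 drops to a single bond. C8-O6 drops to a single bond. C5-C8 rises to a double bond.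

What does the product look like? In `CCC[C:8]1=[C:5](C(F)(F)F)[N:9](C)[CH2:1][O:6]1` a ring of five atoms runs from O6 through C1, N9 and C5 to C8. C1 is now a methylene group between N9 and O6. The product carries no formal charge.

Every barrier here is an electronic energy at B3LYP-D3(BJ)/def2-SVP; a solvent model enters by single points alone, on the geometries optimised in the gas phase; the zero of every barrier is the reactant at its lowest located minimum.

For this step a barrier of 4.4 kcal/mol in a conductor-like polarizable continuum model of acetonitrile stands beside one of 3.8 kcal/mol in the SMD (solvation model based on density) continuum model of acetonitrile; the shift with the change of model is -0.6 kcal/mol.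

Looking at all 43 counted steps of this class, the barrier shifts by a median of -0.5 kcal/mol, in eight of ten steps by -0.7 kcal/mol to -0.4 kcal/mol; this step, itself counted, lies within that span.

Where a further step of this class comes in, the barrier in the conductor-like model of acetonitrile less 0.5 kcal/mol serves as the estimate of the one in the SMD model of acetonitrile, the margin being 0.2 kcal/mol, the farthest that the span runs from its median; the margin is as wide as the shift scatters in the class and says nothing of a model's accuracy.

Carried out on this step, the rule gives 4.4 kcal/mol less 0.5 kcal/mol, that is 3.9 kcal/mol; the barrier computed in the SMD model of acetonitrile is 3.8 kcal/mol; the gap, 0.1 kcal/mol, lies inside the margin; without the 0.5 kcal/mol of the rule the gap is 0.6 kcal/mol.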